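The bonds to be made and broken can be read from the labelled reaction `C[C:4]1=[CH:9][CH2:11][C:1](c2ccco2)=[CH:7][CH2:6]1>>C[c:4]1[cH:9][cH:11][c:1](-c2ccco2)[cH:7][cH:6]1.[H][H]`. As drawn, from left to right, this step is a loss of dihydrogen from a cyclohexa-1,4-diene to an arene. H11-H6 is the one new bond of the step, and it is the bond of dihydrogen, `[H][H]`, the second product. C11-H11 and C6-H6 are gone on the product side. The reactant `C[C:4]1=[CH:9][CH2:11][C:1](c2ccco2)=[CH:7][CH2:6]1` has a ring of six carbons with two drawn double bonds. These are C9-C4 and C7-C1, while C11-C9, C11-C1, C4-C6 and C6-C7 are drawn single. C11 and C6 are the two methylene carbons of the ring, three ring bonds apart. C11 bears H11 beside one other hydrogen, and C6 bears H6 beside one other hydrogen. C4 carries a methyl group. C1 carries a furan ring, joined through the furan carbon next to the ring oxygen. The organic product `C[c:4]1[cH:9][cH:11][c:1](-c2ccco2)[cH:7][cH:6]1` is a benzene ring with the methyl group on C4 and the furan ring on C1. In this product, C11 and C6 each bear a single hydrogen.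

The geometries come from B3LYP-D3(BJ)/def2-SVP and stay the same at both levels; electronic energies in the gas phase are used throughout; each reaction energy is taken between the separate, relaxed molecules of the two sides. The reaction energy of this step is -0.4 kcal/mol at B3LYP/def2-SVP, 0.9 kcal/mol at B3LYP-D3(BJ)/def2-SVP; that is a shift of +1.3 kcal/mol; the reaction energy's sign turns between the two levels. Among the 117 steps counted for this class, the median shift is +1.3 kcal/mol and eight of ten fall between +1.2 kcal/mol and +1.9 kcal/mol; this step, one of those counted, lies inside that span. As to a further step of the class, add 1.3 kcal/mol to its reaction energy at B3LYP/def2-SVP to estimate the one at B3LYP-D3(BJ)/def2-SVP, allowing 0.6 kcal/mol, as far as that span reaches from the median; it is the shift's spread that the margin measures: how near either level comes to the true value is another matter. Worked on this step, -0.4 kcal/mol plus 1.3 kcal/mol makes 0.9 kcal/mol: the value at B3LYP-D3(BJ)/def2-SVP, to the tenth.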